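`C/C(C1OCCO1)=[C:7]1/[CH2:6][C:8](=O)[O:2]1`

Let us put the step on the board and look at the two bonds that have to break, C6-C7 and C8-O2: `C/C(C1OCCO1)=[C:7]1/[CH2:6][C:8](=O)[O:2]1>>CC(C1OCCO1)=[C:7]=[O:2].O=[C:8]=[CH2:6]`. The reactant carries a four-membered ring with one oxygen in it. C7 sits in that ring and holds the double bond to the carbon that bears the methyl group and the five-membered ring with two oxygens. C8 is the carbonyl carbon, and C6 is the methylene between C7 and C8. On the right of the arrow, O2 stays on C7 and C6 stays on C8. C6-C8 rises to a double bond, and O2-C7 rises to a double bond. C6 and C8 leave as the small ketene `C=C=O`, and C7 and O2 remain in the substituted one, `CC(=C=O)C1OCCO1`.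

The step drawn here, read from left to right, is a [2+2] cycloreversion of a 4-alkylidene beta-lactone to two ketenes.

How high is the saddle point on the way there? And which number do we mean when we say "the barrier"? We need a convention before we write anything down. For this discussion, unless the sentence names something else, read every energy as electronic energy at ωB97M-V/def2-TZVP on geometries from B3LYP-D3(BJ)/def2-SVP in the gas phase and every barrier as measured from the reactant at its lowest located minimum. On that footing we write a barrier that comes to 48.6 kcal/mol above the reactant at its lowest located minimum, in electronic energy at ωB97M-V/def2-TZVP//B3LYP-D3(BJ)/def2-SVP in the gas phase.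

Now we keep the saddle point and change the kind of energy. With the zero-point energy included, we have a barrier that comes to 45.8 kcal/mol above the reactant at its lowest located minimum, in electronic energy with zero-point energy at ωB97M-V/def2-TZVP//B3LYP-D3(BJ)/def2-SVP in the gas phase. The enthalpy of activation is the enthalpy of the saddle point relative to that of the reactant, which puts zero-point energy, thermal energy and the pressure-volume term on top of the electronic energy. For our saddle point we write a barrier that comes to 46.1 kcal/mol above the reactant at its lowest located minimum, in enthalpy at ωB97M-V/def2-TZVP//B3LYP-D3(BJ)/def2-SVP in the gas phase. Free energy comes next, with a barrier that comes to 45.2 kcal/mol above the reactant at its lowest located minimum, in free energy (harmonic, 1 atm) at ωB97M-V/def2-TZVP//B3LYP-D3(BJ)/def2-SVP in the gas phase. The low modes now get their other treatment, and we reach a barrier that comes to 45.4 kcal/mol above the reactant at its lowest located minimum, in free energy (low modes after Grimme, 1 atm) at ωB97M-V/def2-TZVP//B3LYP-D3(BJ)/def2-SVP in the gas phase. The standard state is the last switch on the board: we write a barrier that comes to 45.2 kcal/mol above the reactant at its lowest located minimum, in free energy (harmonic, 1 M) at ωB97M-V/def2-TZVP//B3LYP-D3(BJ)/def2-SVP in the gas phase, and beside it a barrier that comes to 45.4 kcal/mol above the reactant at its lowest located minimum, in free energy (low modes after Grimme, 1 M) at ωB97M-V/def2-TZVP//B3LYP-D3(BJ)/def2-SVP in the gas phase.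

Next we hold the geometries still and change the level. The barrier in electronic energy above the reactant at its lowest located minimum in the gas phase, always with the saddle point and the minima on both sides as optimised at B3LYP-D3(BJ)/def2-SVP, comes to 47.2 kcal/mol at B3LYP-D3(BJ)/def2-SVP, 53.4 kcal/mol at M06-2X/6-31G(d), 51.5 kcal/mol at PBE0-D3(BJ)/def2-SVP, 49.2 kcal/mol at ωB97X-D/def2-TZVP and 48.6 kcal/mol at ωB97M-V/def2-TZVP. We can also read each one against the level of the geometries. To begin with, in electronic energy in the gas phase, the change from B3LYP-D3(BJ)/def2-SVP to M06-2X/6-31G(d)//B3LYP-D3(BJ)/def2-SVP raises the barrier, counted from the reactant at its lowest located minimum, by 6.2 kcal/mol. Next on the board, in electronic energy in the gas phase, the change from B3LYP-D3(BJ)/def2-SVP to PBE0-D3(BJ)/def2-SVP//B3LYP-D3(BJ)/def2-SVP raises the barrier, counted from the reactant at its lowest located minimum, by 4.3 kcal/mol. Our third entry is this: in electronic energy in the gas phase, the change from B3LYP-D3(BJ)/def2-SVP to ωB97X-D/def2-TZVP//B3LYP-D3(BJ)/def2-SVP raises the barrier, counted from the reactant at its lowest located minimum, by 2.0 kcal/mol.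

That leaves the far side of the saddle point, where the two ketenes stand apart.

The step has a reaction energy of 24.3 kcal/mol between the minima at the two ends of the path, in electronic energy at B3LYP-D3(BJ)/def2-SVP in the gas phase.

The step shows a reaction energy of 26.4 kcal/mol between the minima at the two ends of the path, in electronic energy at ωB97M-V/def2-TZVP//B3LYP-D3(BJ)/def2-SVP in the gas phase.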